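Start at the reactant end of the path, where no bond has begun to change, and look at the step as drawn: `CO[C:6]1=[CH:7][C@@H:5]2[O:4][C:11](=O)[C@H:10]1[C:9](C(F)(F)F)=[C:1]2C>>CO[c:6]1[cH:7][cH:5][c:1](C)[c:9](C(F)(F)F)[cH:10]1.O=[C:11]=[O:4]`. The step drawn here, read from left to right, is a retro-Diels-Alder loss of carbon dioxide from the bicyclic adduct of a 2-pyrone and an alkyne.

What do you have on the left? The reactant `CO[C:6]1=[CH:7][C@@H:5]2[O:4][C:11](=O)[C@H:10]1[C:9](C(F)(F)F)=[C:1]2C` is a bicyclic molecule with two bridgehead carbons, C5 and C10, each carrying one hydrogen. Three bridges of two atoms each join them. One bridge runs through C7 and C6, and C6-C7 is drawn double. Another runs through C1 and C9, and C9-C1 is drawn double. The remaining bridge consists of O4 and C11: O4 is attached to C5, C11 is attached to C10, and C11 also carries a carbonyl oxygen.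

And on the right? You find two molecules: the benzene derivative `COc1ccc(C)c(C(F)(F)F)c1`, and carbon dioxide, `O=C=O`.

Which bonds have to break? Trace the atoms of the small molecule. C11 and O4 leave the bicyclic frame, and they are tied to it at two places, so C10-C11 and C5-O4 break. Two bonds break in this step, and none forms.

What becomes of the six carbons that stay? C5, C7, C6, C10, C9 and C1 already make up a six-membered carbon ring in the reactant, and the same six atoms make up the benzene ring of the product. Around that ring, C10-C6, C10-C9, C7-C5 and C5-C1 are drawn single on the left, and each gains double-bond character. C6-C7 and C9-C1 end as bonds of the benzene ring. In the departing fragment, O4-C11 rises to a double bond.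

What do the reacting atoms bear? Take the two ring atoms where a bond breaks. C10 carries its hydrogen, and its neighbours in the ring are C6, with the methoxy group, and C9, with the trifluoromethyl group. C5 carries its hydrogen, and its neighbours in the ring are C7, with a hydrogen, and C1, with the methyl group. Each of these groups stays on its carbon, and in the product C9 stands between C1 and C10.

How far have the two breaking bonds come at the saddle point, and where does this step stand among its like?

At B3LYP-D3(BJ)/def2-SVP in the gas phase: electronic energies, counted from the minimum at the reactant end of the path; a bond's progress is the share made of its change in Wiberg bond order between the path's two ends. 13.0 kcal/mol is the barrier, -52.6 kcal/mol the reaction energy. At the saddle point C10-C11 measures 1.69 Å (bond order 0.72) and C5-O4 measures 1.93 Å (bond order 0.44). There the two breaking bonds have come 35% of their way on the mean; in its class, 372 steps computed alike, the median is 39% and eight of ten lie between 36% and 41%: this step lies at the lower edge of that span, within a point of its end. Up to a reaction energy of -53.4 kcal/mol, their median, these steps make up the more downhill half, with saddle points at a median of 39%; the other half at 39%: within a point of each other: in this class the two halves do not part; this step is of the less downhill half. Three classes computed alike, in the order of their median reaction energies, each with that median and with the median of how far the bonds have come at its saddle points: this step's class, 372 steps: -53.4 kcal/mol, 39%; a Chapman rearrangement, 144 steps: -18.8 kcal/mol, 46%; a [1,5]-sigmatropic hydrogen shift, 648 steps: -1.4 kcal/mol, 49%. In 0 of every 100 steps of this step's class the bond that stands in C10-C11's place is further along at the saddle point than the one in C5-O4's, in 83 the other way round; in 17 the two are level or no call can be made; in this step C5-O4 is the further along. Eight of ten or more of the steps of this step's class keep within 3 points of its median; allow for as much on a next step of the class.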